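Start with me at the reactant end of the path, where every bond stands as drawn: `FC(F)C[C:3](CC(F)F)=[O+:8][O-:6].C1CC1C[OH:9]>>FC(F)C[C:3](CC(F)F)([O:8][OH:6])[O:9]CC1CC1`. The step drawn here, read from left to right, is an addition of the O-H bond of a single water or alcohol molecule across a carbonyl oxide, computed in the gas phase.

Take the left side apart, one partner at a time. You have `[O-:6][O+:8]=[C:3](CC(F)F)CC(F)F`, in which the central carbon C3 carries two identical side chains, each a methylene group leading to a carbon with two fluorines. C3 is doubly bonded to O8, O8 bears a positive formal charge, and O8 is singly bonded to O6, which bears a negative formal charge. The other partner is `[OH:9]CC1CC1`. There O9 holds H9 and a methylene group. That methylene group is attached to a ring of three carbons.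

Now compare the two sides of the arrow. C3 has to pick up O9, so the new bond C3-O9 forms. H9 has to leave O9 and land on O6, so O9-H9 breaks and O6-H9 forms. That makes two bonds that form and one that breaks. Alongside them, C3-O8 drops to a single bond. On the right, in `[OH:6][O:8][C:3](CC(F)F)(CC(F)F)[O:9]CC1CC1`, C3 carries both O9 and O8, O6 carries the former H9, and both formal charges are gone.

You need two conventions to follow the atoms. Energies are given in electronic energy at B3LYP-D3(BJ)/def2-SVP in the gas phase and a barrier is counted from the complex of the two partners, unless something else is named. By bond order is meant the Wiberg bond order in the IAO basis, by charge the IAO charge.

Your opening question is one of place. Where on the path does the transition state lie? 37% of the stretch of the path in which the bonds change lies before the transition state. Now put your eye on C3-O9, O6-H9 and O9-H9: once 37% of the stretch of the path in which the bonds change lies behind, the electronic energy at B3LYP-D3(BJ)/def2-SVP in the gas phase has come to 6.1 kcal/mol above the complex of the two partners; C3-O9 measures 2.02 Å (bond order 0.33), O6-H9 measures 1.45 Å (0.28), O9-H9 measures 1.08 Å (0.60).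

How high is the climb? The calculation gives a barrier of 6.1 kcal/mol in electronic energy above the complex of the two partners at B3LYP-D3(BJ)/def2-SVP in the gas phase. Beside it stands a barrier of 5.3 kcal/mol in electronic energy above the complex of the two partners at ωB97M-V/def2-TZVP//B3LYP-D3(BJ)/def2-SVP in the gas phase.

How far have the three bonds moved by the transition state? At the transition state the three forming and breaking bonds stand, on average, at 27% of their change in bond order; under 40% counts as early and over 60% as late, so it is early; the per cent of the stretch measures something else, the place on the way.

What about the two bonds to H9: do O6-H9 and O9-H9 change together or one after the other? Along the path O6-H9 and O9-H9 change together. And at the transition state, which of those two stands further along? O6-H9 and O9-H9 are about equally far along at the transition state. Where does C3-O9 stand on the stretch? C3-O9 has made half of its change by 46% of the stretch of the path in which the bonds change. Along the path the bonds change in one stage.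

Now take C3-O9, O6-H9 and O9-H9 once more: once 99% of the stretch of the path in which the bonds change lies behind, the electronic energy at B3LYP-D3(BJ)/def2-SVP in the gas phase has come to 25.4 kcal/mol below the complex of the two partners; C3-O9 measures 1.45 Å (bond order 0.92), O6-H9 measures 0.98 Å (0.80), O9-H9 measures 1.88 Å (0.06). At 99% of that stretch the path is not yet at its end: the energy there lies 5.2 kcal/mol above the minimum at the product end of the path. The whole step comes out with a -30.6 kcal/mol reaction energy in electronic energy between the minima at the two ends of the path at B3LYP-D3(BJ)/def2-SVP in the gas phase.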